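`COC[C@H:1]1[CH:8]=[CH:2][CH2:5][S@@:6](=O)[O:7]1`

Look at the ring as drawn. Start with C1: it carries the methoxymethyl group and is bonded to O7 and C8. O7 leads on to S6, and S6 bears a second oxygen and is joined to the methylene carbon C5. C5 is bonded to C2, and C2 is doubly bonded to C8, so you have a six-membered ring of C1, C8, C2, C5, S6 and O7. Here is the step: `COC[C@H:1]1[CH:8]=[CH:2][CH2:5][S@@:6](=O)[O:7]1>>COC/[CH:1]=[CH:8]/[CH:2]=[CH2:5].O=[S:6]=[O:7]`.

The step drawn here, read from left to right, is a retro-hetero-Diels-Alder loss of sulfur dioxide from a sultine to a diene.

What must change? The two bonds C5-S6 and C1-O7 break. C2-C8 drops to a single bond. C5-C2 and C8-C1 rise to double bonds, and O7-S6 rises to a double bond.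

How hard should that be? The forecaster reasoned that the carbon-sulfur and carbon-oxygen bonds of this ring would be weak. It reasoned that they should break more easily than those of an all-carbon ring. The forecaster expected the departing stable small molecule and the new conjugated diene to lower the transition state. The forecaster reasoned that two single bonds would be lost against one new sulfur-oxygen double bond and a conjugated diene, and it concluded that the products should lie above the reactant in electronic energy.

How high, then, is the climb? The level is ωB97M-V/def2-TZVP//B3LYP-D3(BJ)/def2-SVP in the gas phase and the energies are given in electronic energy, unless something else is named; a barrier is counted from the reactant at its lowest located minimum. The climb to the saddle point comes out as a 25.0 kcal/mol barrier in electronic energy above the reactant at its lowest located minimum at ωB97M-V/def2-TZVP//B3LYP-D3(BJ)/def2-SVP in the gas phase. The blind forecast of 26.0 kcal/mol for the barrier in electronic energy above the reactant at its lowest located minimum at ωB97M-V/def2-TZVP//B3LYP-D3(BJ)/def2-SVP in the gas phase lies 1.0 kcal/mol over the calculated value and counts as a hit.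

That is one barrier of several for the same saddle point. What happens as you leave the bare electronic energy? Take in zero-point energy and you reach a 23.0 kcal/mol barrier in electronic energy with zero-point energy above the reactant at its lowest located minimum at ωB97M-V/def2-TZVP//B3LYP-D3(BJ)/def2-SVP in the gas phase. Enthalpy gives a 23.3 kcal/mol barrier in enthalpy above the reactant at its lowest located minimum at ωB97M-V/def2-TZVP//B3LYP-D3(BJ)/def2-SVP in the gas phase. The harmonic route to free energy gives a 22.5 kcal/mol barrier in free energy (harmonic, 1 atm) above the reactant at its lowest located minimum at ωB97M-V/def2-TZVP//B3LYP-D3(BJ)/def2-SVP in the gas phase.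

The treatment of low modes after Grimme gives each vibration an entropy between that of a harmonic oscillator and that of a free rotor, the closer to the rotor the softer the vibration, while zero-point energy and enthalpy stay harmonic. With that treatment you get a 22.7 kcal/mol barrier in free energy (low modes after Grimme, 1 atm) above the reactant at its lowest located minimum at ωB97M-V/def2-TZVP//B3LYP-D3(BJ)/def2-SVP in the gas phase.

And the standard state? Change it and the harmonic route gives a 22.5 kcal/mol barrier in free energy (harmonic, 1 M) above the reactant at its lowest located minimum at ωB97M-V/def2-TZVP//B3LYP-D3(BJ)/def2-SVP in the gas phase. The route with Grimme's low modes gives a 22.7 kcal/mol barrier in free energy (low modes after Grimme, 1 M) above the reactant at its lowest located minimum at ωB97M-V/def2-TZVP//B3LYP-D3(BJ)/def2-SVP in the gas phase.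

Now vary the method. Keeping the structures of the saddle point and of the minima on both sides as B3LYP-D3(BJ)/def2-SVP gave them, the barrier in electronic energy above the reactant at its lowest located minimum in the gas phase is 20.9 kcal/mol at B3LYP-D3(BJ)/def2-SVP, 29.6 kcal/mol at M06-2X/6-31G(d), 26.2 kcal/mol at PBE0-D3(BJ)/def2-SVP, 23.6 kcal/mol at ωB97X-D/def2-TZVP and 25.0 kcal/mol at ωB97M-V/def2-TZVP.

How far does each method move from the geometry's own level? To begin with, in electronic energy in the gas phase, the change from B3LYP-D3(BJ)/def2-SVP to M06-2X/6-31G(d)//B3LYP-D3(BJ)/def2-SVP raises the barrier, counted from the reactant at its lowest located minimum, by 8.7 kcal/mol. Next, in electronic energy in the gas phase, the change from B3LYP-D3(BJ)/def2-SVP to PBE0-D3(BJ)/def2-SVP//B3LYP-D3(BJ)/def2-SVP raises the barrier, counted from the reactant at its lowest located minimum, by 5.3 kcal/mol. And finally, in electronic energy in the gas phase, the change from B3LYP-D3(BJ)/def2-SVP to ωB97X-D/def2-TZVP//B3LYP-D3(BJ)/def2-SVP raises the barrier, counted from the reactant at its lowest located minimum, by 2.7 kcal/mol.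

Where does the step lead? The path ends with a 6.2 kcal/mol reaction energy in electronic energy between the minima at the two ends of the path at ωB97M-V/def2-TZVP//B3LYP-D3(BJ)/def2-SVP in the gas phase. Beside it stands an 8.2 kcal/mol reaction energy in electronic energy between the minima at the two ends of the path at B3LYP-D3(BJ)/def2-SVP in the gas phase. Then comes a 10.0 kcal/mol reaction energy in electronic energy between the separate, relaxed molecules of the two sides at ωB97M-V/def2-TZVP//B3LYP-D3(BJ)/def2-SVP in the gas phase. The blind forecast of 6.0 kcal/mol for the reaction energy in electronic energy between the separate, relaxed molecules of the two sides at ωB97M-V/def2-TZVP//B3LYP-D3(BJ)/def2-SVP in the gas phase lies 4.0 kcal/mol under the calculated value.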